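`C/[N+:8]([CH2-:4])=[CH:1]/[C:7](C)=[O:9].c1cc([C:2]#[CH:10])co1`

Two bonds have to be made, C1-C10 and C4-C2, and none has to be broken, in the reaction as drawn: `C/[N+:8]([CH2-:4])=[CH:1]/[C:7](C)=[O:9].c1cc([C:2]#[CH:10])co1>>C[N:8]1[CH2:4][C:2](c2ccoc2)=[CH:10][C@@H:1]1[C:7](C)=[O:9]`. As drawn, from left to right, this step is a 1,3-dipolar cycloaddition of an azomethine ylide to an alkyne.

The structures can be read atom by atom. In the ylide `[CH2-:4]/[N+:8](C)=[CH:1]\[C:7](C)=[O:9]`, N8 carries a methyl group and stands between C1 and C4, with a formal positive charge on N8 and a formal negative charge on C4, the methylene end. C1 carries the acetyl group, in which C7 bears a methyl group and is doubly bonded to O9. The alkyne `[CH:10]#[C:2]c1ccoc1` has its furan ring on C2, and C10 is the terminal carbon with its hydrogen. C4 meets C2 and C1 meets C10, so a ring closes through N8.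

The product `C[C:7](=[O:9])[C@H:1]1[CH:10]=[C:2](c2ccoc2)[CH2:4][N:8]1C` holds a five-membered ring with one nitrogen atom. In it, the formal charges on N8 and C4 are gone, C1-N8 has gone from a double bond to a single bond, and C10-C2, a triple bond on the left of the arrow, is drawn as a double bond. The acetyl group remains on C1, and the furan ring remains on C2.

Two conventions apply to all that comes next. Here the level is B3LYP-D3(BJ)/def2-SVP in the gas phase, energies are told in electronic energy and a barrier is measured from the complex of the two partners, save where something else is named. By bond order is meant the Wiberg bond order in the IAO basis, by charge the IAO charge.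

Three matters are open, and each is taken up where the path reaches it: the place of the transition state, its height, and the extent of bond change there. The path is read from the reactant end. The atoms to watch are C1, C10, C4 and C2: once 1% of the stretch of the path in which the bonds change lies behind, the electronic energy at B3LYP-D3(BJ)/def2-SVP in the gas phase has come to 7.4 kcal/mol above the complex of the two partners; C1-C10 measures 2.74 Å (bond order 0.06), C4-C2 measures 2.78 Å (0.06).

Where does the transition state lie on this path? 32% of the stretch of the path in which the bonds change lies before the transition state.

How high does it stand? In the calculation, the climb comes out as a barrier of 12.3 kcal/mol above the complex of the two partners, in electronic energy at B3LYP-D3(BJ)/def2-SVP in the gas phase. Beside it stands a barrier of 13.1 kcal/mol above the complex of the two partners, in electronic energy at ωB97M-V/def2-TZVP//B3LYP-D3(BJ)/def2-SVP in the gas phase.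

How far have the two forming bonds come at the transition state? At the transition state the two forming bonds stand, on average, at 25% of their change in bond order; under 40% counts as early and over 60% as late, so it is early; the per cent of the stretch measures something else, the place on the way. The path runs in one stage.

C1-C10 and C4-C2 are the bonds to read once more at the next point: once 100% of the stretch of the path in which the bonds change lies behind, the electronic energy at B3LYP-D3(BJ)/def2-SVP in the gas phase has come to 42.9 kcal/mol below the complex of the two partners; C1-C10 measures 1.58 Å (bond order 0.95), C4-C2 measures 1.55 Å (0.96).

The path goes on beyond the point at 100% of that stretch: the energy there is still 14.2 kcal/mol above the minimum at the product end of the path. The step as a whole carries a reaction energy that comes to -57.1 kcal/mol between the minima at the two ends of the path, in electronic energy at B3LYP-D3(BJ)/def2-SVP in the gas phase.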